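`C[S@@+:2]([CH2-:4])[CH2:8][CH2:7]c1cccc(C#N)c1`

H7-C4 has to be made, and H7-C7 and C8-S2 have to be broken, in the reaction `C[S@@+:2]([CH2-:4])[CH2:8][CH2:7]c1cccc(C#N)c1>>C[S:2][CH3:4].N#Cc1cccc([CH:7]=[CH2:8])c1`.

The step drawn here, read from left to right, is an alpha',beta elimination of a free sulfonium ylide over five centres, the ylide carbon taking the beta hydrogen, giving an alkene and a sulfide.

What is the reactant? `[CH2-:4][S@+:2](C)[CH2:8][CH2:7]c1cccc(C#N)c1` is a sulfonium ylide. S2 carries a formal positive charge and bears a methyl group, the methylene C4 and the methylene C8. C4 carries the formal negative charge. C8 is bonded to C7, and C7 bears H7, one further hydrogen and a benzene ring. That ring has a cyano group meta to C7.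

What stands on the product side? There are two neutral molecules. `C[S:2][CH3:4]` is dimethyl sulfide, in which S2 bears the original methyl group and C4, and C4 is now a methyl group holding the former H7. `[CH2:8]=[CH:7]c1cccc(C#N)c1` is the alkene, a cyano-substituted styrene with C7 and C8 as its vinyl group.

How do the bonds compare between the two sides? H7 passes from C7 to C4: H7-C4 is the new bond and H7-C7 is lost. C8-S2 breaks, and S2 ends with two carbon neighbours and no formal charge. C7-C8 rises to a double bond. The five centres, taken round the ring at the transition state, are C4, S2, C8, C7 and H7.

Reaction energies are differences between the separate, relaxed molecules of the two sides; electronic energies in the gas phase are used throughout; both levels are run on one set of geometries, from B3LYP-D3(BJ)/def2-SVP.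

This step's reaction energy reads -32.1 kcal/mol at B3LYP-D3(BJ)/def2-SVP and -27.8 kcal/mol at ωB97M-V/def2-TZVP: the reaction energy shifts by +4.3 kcal/mol.

Within the class, over 50 counted steps, the median shift is +3.0 kcal/mol and eight of ten fall between +0.4 kcal/mol and +4.4 kcal/mol; among those counted, this step lies inside that span.

For a further step of this class, the class's rule gives that step's reaction energy at ωB97M-V/def2-TZVP as the one at B3LYP-D3(BJ)/def2-SVP plus 3.0 kcal/mol, usually to within 2.6 kcal/mol, that span's farthest reach from its median; such a margin covers the move from one level to the other and says nothing of the error left at the second.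

For this step the rule yields -32.1 kcal/mol plus 3.0 kcal/mol, that is -29.1 kcal/mol; the value computed at ωB97M-V/def2-TZVP is -27.8 kcal/mol, 1.3 kcal/mol away, inside the margin.

How often such an estimate holds was counted on some computed cases of the class; for further cases it may hold less often.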